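`C/[CH:2]=[CH:5]\[C:8](N)=[CH:9]/N`

The bonds to be made and broken lie among C2, C5, C8 and C9: `C/[CH:2]=[CH:5]\[C:8](N)=[CH:9]/N>>C[C@H:2]1[CH:5]=[C:8](N)[C@@H:9]1N`. The steps of one class all share one pattern of changing bonds between the same elements; in this step a carbon-carbon bond forms, a carbon-carbon single bond becomes a double bond and two carbon-carbon double bonds become single bonds; the members are steps that start from one molecule, taken from a public data set and computed anew. Of a structure only the changing bonds, and which of them have an atom in common, decide on membership; 10 non-hydrogen atoms is the largest member's size. The reactant is an open chain of four carbon atoms, C2, C5, C8 and C9, and it is a diene: the double bonds C5-C2 and C8-C9 are linked by the single bond C8-C5. C2 bears a methyl group and one hydrogen, C5 bears one hydrogen, C8 bears an amino group, and C9 bears a second amino group and one hydrogen. As drawn, the methyl group and C8 lie cis across C5-C2, and C5 and the amino group on C9 lie cis across C8-C9. The two ends of the chain, C2 and C9, are the atoms that join, and C9-C2 forms as the one new bond. C5-C2 drops to a single bond, C8-C9 drops to a single bond, and C8-C5 rises to a double bond. The product is a ring of four carbon atoms. In it, C2 and C9 are saturated stereocentres, C2 with its methyl group and hydrogen, C9 with its amino group and hydrogen, and the amino group on C8 stands on the new double bond. Barriers from the minimum at the reactant end of the path, in electronic energy, in the gas phase, on geometries optimised at B3LYP-D3(BJ)/def2-SVP. This step's barrier is 49.0 kcal/mol at B3LYP-D3(BJ)/def2-SVP and 51.9 kcal/mol at ωB97M-V/def2-TZVP: it moves by +2.9 kcal/mol. Eight of ten of the 388 steps of its class computed alike show a move between -0.1 kcal/mol and +2.5 kcal/mol, with a median of +1.2 kcal/mol: this step lies over the upper end of that span. A median move of +1.2 kcal/mol is less than the scatter around it: the allowance counts for more than the median; for a next step computed alike expect the barrier at ωB97M-V/def2-TZVP within 1.3 kcal/mol of its barrier at B3LYP-D3(BJ)/def2-SVP plus the class's median: eight of ten or more of the counted steps lay inside. This step's own barriers, 49.0 kcal/mol at B3LYP-D3(BJ)/def2-SVP and 51.9 kcal/mol at ωB97M-V/def2-TZVP, differ by 2.9 kcal/mol; with the median added the sum reads 50.2 kcal/mol and misses by 1.7 kcal/mol: outside the allowance. The 388 steps counted include this step.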